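Start with what sits on the reacting atoms. In the ylide `[CH:7]#[N+:1][CH2-:4]`, C7 is the end carbon with one hydrogen, N1 is the middle atom and C4 is a methylene end. In the alkene `[CH2:3]=[C:6](C)C1CC1`, C3 is a bare terminal methylene, while C6 carries a methyl group and a cyclopropyl group. Bonds C7-C6 and C4-C3 form, C7-N1 drops from a triple to a double bond, and C6-C3 drops to a single bond. The product `C[C@@:6]1(C2CC2)[CH:7]=[N:1][CH2:4][CH2:3]1` is a five-membered cyclic imine. Its ring carbon C6 is now a quaternary centre.

How hard should this be? The forecaster reasoned that nitrile ylides are energetic dipoles that should add readily even to a plain alkene. The forecaster expected the methyl and cyclopropyl groups on C6 to raise the barrier only slightly. The forecaster assumed that joining slender C7 to C6 and C4 to open C3 would keep that cost down. For the overall energy, the forecaster argued that two new sigma bonds replacing two pi bonds should make the reaction energy strongly negative. It reasoned that turning a dipole into an uncharged imine should add to that. The quaternary carbon and the five-membered ring were expected to give some of that back.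

Now for the numbers. By convention, the level is ωB97M-V/def2-TZVP//B3LYP-D3(BJ)/def2-SVP in the gas phase and the energies are given in electronic energy, unless something else is named; a barrier is counted from the separated molecules.

The calculation gives the addition a barrier in electronic energy above the separated molecules at ωB97M-V/def2-TZVP//B3LYP-D3(BJ)/def2-SVP in the gas phase that comes to 9.7 kcal/mol. The blind forecast of 8.0 kcal/mol for the barrier in electronic energy above the separated molecules at ωB97M-V/def2-TZVP//B3LYP-D3(BJ)/def2-SVP in the gas phase lies 1.7 kcal/mol under the calculated value and counts as a hit.

A chemist planning a reaction will want that figure in other kinds of energy. With the vibrations of the molecules at rest included, the addition shows a barrier in electronic energy with zero-point energy above the separated molecules at ωB97M-V/def2-TZVP//B3LYP-D3(BJ)/def2-SVP in the gas phase that comes to 11.0 kcal/mol.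

The enthalpy of activation is the heat content of the transition state minus that of the starting molecules, with zero-point and thermal vibrational energy included. For this addition, that gives a barrier in enthalpy above the separated molecules at ωB97M-V/def2-TZVP//B3LYP-D3(BJ)/def2-SVP in the gas phase that comes to 10.3 kcal/mol.

The harmonic treatment gives a barrier in free energy (harmonic, 1 atm) above the separated molecules at ωB97M-V/def2-TZVP//B3LYP-D3(BJ)/def2-SVP in the gas phase that comes to 22.8 kcal/mol. Handling the low modes differently gives a barrier in free energy (low modes after Grimme, 1 atm) above the separated molecules at ωB97M-V/def2-TZVP//B3LYP-D3(BJ)/def2-SVP in the gas phase that comes to 23.1 kcal/mol. A change of standard state turns the harmonic figure into a barrier in free energy (harmonic, 1 M) above the separated molecules at ωB97M-V/def2-TZVP//B3LYP-D3(BJ)/def2-SVP in the gas phase that comes to 20.9 kcal/mol. The same change applied to the low-mode figure gives a barrier in free energy (low modes after Grimme, 1 M) above the separated molecules at ωB97M-V/def2-TZVP//B3LYP-D3(BJ)/def2-SVP in the gas phase that comes to 21.2 kcal/mol.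

The count can also begin once the two partners have met. From there, the calculation has a barrier in electronic energy above the complex of the two partners at ωB97M-V/def2-TZVP//B3LYP-D3(BJ)/def2-SVP in the gas phase that comes to 13.6 kcal/mol. From that same starting point comes a barrier in free energy (low modes after Grimme, 1 M) above the complex of the two partners at ωB97M-V/def2-TZVP//B3LYP-D3(BJ)/def2-SVP in the gas phase that comes to 15.9 kcal/mol.

Last, the product side. The whole step has a reaction energy in electronic energy between the separate, relaxed molecules of the two sides at ωB97M-V/def2-TZVP//B3LYP-D3(BJ)/def2-SVP in the gas phase that comes to -74.2 kcal/mol. The blind forecast of -63.0 kcal/mol for the reaction energy in electronic energy between the separate, relaxed molecules of the two sides at ωB97M-V/def2-TZVP//B3LYP-D3(BJ)/def2-SVP in the gas phase lies 11.2 kcal/mol over the calculated value.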